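I read the drawing first: `C[Si](C)(C)C/[C:1]([CH:3]=[CH2:2])=[CH:9]/[CH:7]=[C:5]=O>>C[Si](C)(C)C[C:1]1=[CH:3][CH2:2][C:5](=O)[CH:7]=[CH:9]1`. C1 carries the trimethylsilylmethyl group. C1 also carries the vinyl arm, made of C3 and C2, and it is double-bonded to C9. C9 is joined to C7. C7 and C5 are the two ketene carbons, and the oxygen stands on C5. C1 has no hydrogen. C3, C9 and C7 have one each, and C2 has two.

I walk the chain: C2, C3, C1, C9, C7, C5. That is an unbroken run of six carbons, with C2 at one end and C5 at the other. The drawn product joins those ends, and the ring in it has six members. As drawn, from left to right, this step is a six-electron ring closure of a dienylketene to a cyclohexa-2,4-dienone.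

Now I go through the bonds. C5-C2 is the new bond. C7-C9 rises to a double bond. C1-C3 rises to a double bond. C5-C7 drops to a single bond. C9-C1 drops to a single bond. C3-C2 drops to a single bond. The silicon group stays on its carbon throughout, and the oxygen stays on C5.

That settles the drawing, and I have three questions left. How high is the saddle point? From where do I count it? What happens to the figure when the geometries stay and the level changes?

I fix the convention now: barriers are counted from the reactant at its lowest located minimum; unless something else is named they are given in electronic energy, in the gas phase, at ωB97M-V/def2-TZVP//B3LYP-D3(BJ)/def2-SVP. For this step the calculation gives a barrier of 14.2 kcal/mol in electronic energy above the reactant at its lowest located minimum at ωB97M-V/def2-TZVP//B3LYP-D3(BJ)/def2-SVP in the gas phase.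

Next I take the starting point. The path has a minimum of its own, and I treat that as a second zero. The same saddle point then carries a barrier of 10.7 kcal/mol in electronic energy above the minimum at the reactant end of the path at ωB97M-V/def2-TZVP//B3LYP-D3(BJ)/def2-SVP in the gas phase.

I go back to the first zero and turn to the level. The barrier in electronic energy above the reactant at its lowest located minimum in the gas phase, always with the saddle point and the minima on both sides as optimised at B3LYP-D3(BJ)/def2-SVP, comes to 11.4 kcal/mol at B3LYP-D3(BJ)/def2-SVP, 14.4 kcal/mol at M06-2X/6-311+G(d,p), 15.1 kcal/mol at M06-2X/def2-TZVP, 13.2 kcal/mol at ωB97X-D/def2-SVP and 14.2 kcal/mol at ωB97M-V/def2-TZVP.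

I take the shifts one at a time, each against the level of the geometry. First, in electronic energy in the gas phase, the change from B3LYP-D3(BJ)/def2-SVP to M06-2X/6-311+G(d,p)//B3LYP-D3(BJ)/def2-SVP raises the barrier, counted from the reactant at its lowest located minimum, by 3.0 kcal/mol. Second, in electronic energy in the gas phase, the change from B3LYP-D3(BJ)/def2-SVP to M06-2X/def2-TZVP//B3LYP-D3(BJ)/def2-SVP raises the barrier, counted from the reactant at its lowest located minimum, by 3.7 kcal/mol. Third, in electronic energy in the gas phase, the change from B3LYP-D3(BJ)/def2-SVP to ωB97X-D/def2-SVP//B3LYP-D3(BJ)/def2-SVP raises the barrier, counted from the reactant at its lowest located minimum, by 1.8 kcal/mol.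

Where does the step lead? The step shows a reaction energy of -30.9 kcal/mol in electronic energy between the minima at the two ends of the path at B3LYP-D3(BJ)/def2-SVP in the gas phase. The calculation finds a reaction energy of -31.0 kcal/mol in electronic energy between the minima at the two ends of the path at ωB97M-V/def2-TZVP//B3LYP-D3(BJ)/def2-SVP in the gas phase.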